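The bonds to make and break stand in `C[Si](C)(C)[C:9]1=[CH:3][S:4][C:1](C)(C)[CH:6]=[CH:8]1>>C[Si](C)(C)/[C:9](=[CH:8]/[CH:6]=[C:1](C)C)[CH:3]=[S:4]`: S4-C1 breaks, S4-C3 rises to a double bond, C1-C6 rises to a double bond and C8-C9 rises to a double bond. The step drawn here, read from left to right, is a six-electron ring opening of a 2H-thiopyran, in which the bond from sulfur to the saturated ring carbon breaks, to an open-chain thiocarbonyl compound with a cis middle double bond.

The reactant is a six-membered ring of five carbons and one sulfur. C1 is the saturated ring carbon, bonded to S4 on one side and C6 on the other, and it carries two methyl groups. The ring's two double bonds are C6-C8 and C9-C3. C9 carries a trimethylsilyl group, while C3, C6 and C8 each carry one hydrogen. In the product, C6-C8 drops to a single bond and C9-C3 drops to a single bond. The product is an open chain, running from S4 through C3, C9, C8 and C6 to C1. S4 is now the terminal atom of the chain, a thiocarbonyl sulfur on C3. C1 stands at the other end as an alkene carbon bearing the two methyl groups. C9 is an alkene carbon bonded to the silicon of the trimethylsilyl group, to C3 and to C8. C8-C9 and C1-C6, joined through C6-C8, make up a diene.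

The comparison is of electronic energies in the gas phase; by reaction energy is meant the difference between the reactant and the product, each at its lowest located minimum; one set of geometries, optimised at B3LYP-D3(BJ)/def2-SVP, serves both levels. From B3LYP-D3(BJ)/def2-SVP to ωB97M-V/def2-TZVP this step's reaction energy goes from 11.2 kcal/mol to 18.2 kcal/mol; that is a shift of +7.0 kcal/mol. In this class, with 290 steps counted, the shift has a median of +5.6 kcal/mol, eight of ten from +3.8 kcal/mol to +7.0 kcal/mol; this step is among those counted and lies at the upper end of that span. As to a further step of the class, add 5.6 kcal/mol to the value at B3LYP-D3(BJ)/def2-SVP, and the result estimates that step's reaction energy at ωB97M-V/def2-TZVP, usually to within 1.8 kcal/mol (how far that span reaches from its median); that margin is on the change of level alone. On this step: 11.2 kcal/mol plus 5.6 kcal/mol gives 16.8 kcal/mol, against 18.2 kcal/mol at ωB97M-V/def2-TZVP, a gap of 1.4 kcal/mol, inside the margin.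

How often such an estimate holds was counted on some computed cases of the class; for further cases it may hold less often.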